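Two molecules meet here, and the same pair can join in two ways. What do the drawings alone establish? `COC[N:3]=[N+:2]=[N-:4]` holds a chain of three nitrogens running N3, N2, N4: N3 carries the methoxymethyl group, and N4 is the terminal atom. `C[C:6](C)=[CH:9][N+](=O)[O-]` holds a carbon-carbon double bond between C6, which carries two methyl groups, and C9, which carries one hydrogen and the nitro group. Each end of the nitrogen chain can bond to either carbon, and there lies the fork.

One path is drawn as `COC[N:3]=[N+:2]=[N-:4].C[C:6](C)=[CH:9][N+](=O)[O-]>>COC[N:3]1[N:2]=[N:4][C@H:9]([N+](=O)[O-])[C:6]1(C)C`. Here N3-C6 forms and N4-C9 forms, which puts the nitro-bearing carbon on the terminal nitrogen. The other path is drawn as `COC[N:3]=[N+:2]=[N-:4].C[C:6](C)=[CH:9][N+](=O)[O-]>>COC[N:3]1[N:2]=[N:4][C:6](C)(C)[C@H:9]1[N+](=O)[O-]`. Here N3-C9 forms and N4-C6 forms, which puts the nitro-bearing carbon on the substituted nitrogen. Both products hold a five-membered ring of N3, N2, N4, C6 and C9, and in both C6-C9 drops to a single bond, as does N2-N3. The atoms of the ring are the same on both sides of the fork; their sequence around the ring is what differs.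

The drawings stop there, and a sceptic should keep a list of what they leave open. What separates the two transition states? How high is each barrier? How do the two products compare in energy? Each of these needs its own number.

Bond change at a saddle point needs a scale, and the bond orders are of Wiberg's kind, in the IAO basis, at B3LYP-D3(BJ)/def2-SVP. With that scale in hand, how far has each new bond come? N3-C6 has covered 39% of the way to its product bond order at the transition state of the nitro-bearing carbon at terminal nitrogen path, and N4-C9 has covered 34% of the way to its product bond order. For the rival, N3-C9 has covered 33% of the way to its product bond order at the transition state of the nitro-bearing carbon at substituted nitrogen path, and N4-C6 has covered 41% of the way to its product bond order.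

Four percentages invite a further question: where do these saddle points stand on the way from the separate molecules to the ring? The transition state is early in both paths. And what of the two paths taken as wholes, in their share of bond change and in the balance between their two forming bonds? The two paths are about the same in the mean share of their change in bond order that the two forming bonds have made and the synchronicity, all at the transition state.

The next thing to know is the height of each saddle point, and that takes an energy scale. Unless the sentence names something else, read every energy as electronic energy at ωB97M-V/def2-TZVP on geometries from B3LYP-D3(BJ)/def2-SVP in the gas phase and every barrier as measured from the separated molecules. For the two saddle points, from the nitro-bearing carbon at terminal nitrogen path to the nitro-bearing carbon at substituted nitrogen path the barrier in electronic energy above the separated molecules at ωB97M-V/def2-TZVP//B3LYP-D3(BJ)/def2-SVP in the gas phase goes up by 3.0 kcal/mol, from 18.6 kcal/mol to 21.6 kcal/mol. Between the two rivals, then, the calculation has a verdict: the nitro-bearing carbon at terminal nitrogen path is favoured over the nitro-bearing carbon at substituted nitrogen path, of the paths computed.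

A careful reader asks next about the far end of each path. The two rings carry the same atoms in a different sequence, and only a computed energy can place them. How do the two products stand? The reaction energy in electronic energy between the separate, relaxed molecules of the two sides at ωB97M-V/def2-TZVP//B3LYP-D3(BJ)/def2-SVP in the gas phase on the nitro-bearing carbon at terminal nitrogen path, -31.0 kcal/mol, is higher than that on the nitro-bearing carbon at substituted nitrogen path, -35.1 kcal/mol.

One check remains. The geometries came from a different method, and that method has its own energies for the same two saddle points. How does the comparison look from there? The barrier in electronic energy above the separated molecules at B3LYP-D3(BJ)/def2-SVP in the gas phase on the nitro-bearing carbon at terminal nitrogen path, 12.3 kcal/mol, is lower than that on the nitro-bearing carbon at substituted nitrogen path, 15.1 kcal/mol.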